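A methylthio group sits on one terminal carbon of each reactant in `CS[CH:7]=[C:8]=O.CS[CH:4]=[C:6]=O>>CS[C@@H:7]1[C:8](=O)[C@H:4](SC)[C:6]1=O`, and that carbon also carries one hydrogen and is doubly bonded to a second carbon, which is itself doubly bonded to oxygen. The step drawn here, read from left to right, is a [2+2] cycloaddition of two ketenes to a cyclobutane-1,3-dione. The two reactants are the same compound as drawn. In one molecule, C7 bears the sulfur and C8 bears the oxygen; in the other, C4 bears the sulfur and C6 bears the oxygen. Two bonds form, C7-C6 and C8-C4, and each joins a sulfur-bearing carbon of one molecule to an oxygen-bearing carbon of the other. C7-C8 drops to a single bond, and C4-C6 drops to a single bond. The product `CS[C@H:7]1[C:6](=O)[C@@H:4](SC)[C:8]1=O` has a four-membered carbon ring in the sequence C7, C8, C4, C6. Within it, C7 and C4 stand opposite each other, each with one hydrogen and one methylthio group, while C8 and C6 are the two ketone carbons. The barriers told here are electronic energies, all at B3LYP-D3(BJ)/def2-SVP; a solvent model enters by single points alone, on the geometries optimised in the gas phase; every barrier is taken from the separated molecules. In the gas phase this step's barrier is 12.5 kcal/mol; in a conductor-like polarizable continuum model of acetonitrile it is 9.1 kcal/mol, a shift of -3.4 kcal/mol with the change of medium. Across the 45 steps counted in this class, the barrier shifts by a median of -4.7 kcal/mol, in eight of ten steps by -6.5 kcal/mol to -3.3 kcal/mol; this step belongs to those counted and lies within that span. With a further step of the class in view, take 4.7 kcal/mol off the value in the gas phase, and the result estimates that step's barrier in the conductor-like model of acetonitrile; the margin that goes with the estimate is 1.8 kcal/mol, the span's greatest distance from the median; the margin is as wide as the shift scatters in the class and says nothing of a model's accuracy. For the step at hand, 12.5 kcal/mol less 4.7 kcal/mol gives 7.8 kcal/mol; in the conductor-like model of acetonitrile the calculation finds 9.1 kcal/mol, a distance of 1.3 kcal/mol, inside the margin; had nothing been taken off, 3.4 kcal/mol would lie between the two.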